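What do the drawn structures show? In `C/[CH:8]=[CH:5]\[CH2:3][O:4]/[CH:6]=[CH:1]/c1ccoc1` an oxygen, O4, links a methylene carbon, C3, to a vinyl carbon, C6. C1 carries a furyl ring, and C8 carries a methyl group. In the product `C[C@H:8]([CH:5]=[CH2:3])[C@H:1](c1ccoc1)[CH:6]=[O:4]` the bond C1-C8 forms and O4-C3 breaks. C6-O4 rises to a double bond, the aldehyde, and C3-C5 rises to a double bond, the vinyl end. C1-C6 drops to a single bond, and C5-C8 drops to a single bond. At the transition state the reacting atoms form a ring of six atoms in the boat shape.

How high would one place the climb from the structures alone? The forecaster reasoned that a boat should cost more than a chair. It thought that the furyl group's conjugation with the enol ether would be given up at C1, so the barrier should lie somewhat above that of an unsubstituted ether. The methyl group on C8 was expected to help the new bond slightly.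

What of the energy released? The forecaster expected a step less downhill than the parent, since the conjugation would be sacrificed. It reasoned that the strong carbonyl bond and the relaxed cis alkene would offset part of this.

A convention comes ahead of any energy: barriers are counted from the reactant at its lowest located minimum; unless something else is named they are given in electronic energy, in the gas phase, at ωB97M-V/def2-TZVP//B3LYP-D3(BJ)/def2-SVP. The saddle point stands at a barrier in electronic energy above the reactant at its lowest located minimum at ωB97M-V/def2-TZVP//B3LYP-D3(BJ)/def2-SVP in the gas phase that comes to 36.4 kcal/mol. On that height, the blind forecast of 31.0 kcal/mol for the barrier in electronic energy above the reactant at its lowest located minimum at ωB97M-V/def2-TZVP//B3LYP-D3(BJ)/def2-SVP in the gas phase was 5.4 kcal/mol too low.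

The two sides of the step are separated by a reaction energy in electronic energy between the separate, relaxed molecules of the two sides at ωB97M-V/def2-TZVP//B3LYP-D3(BJ)/def2-SVP in the gas phase that comes to -14.8 kcal/mol. The blind forecast of -16.0 kcal/mol for the reaction energy in electronic energy between the separate, relaxed molecules of the two sides at ωB97M-V/def2-TZVP//B3LYP-D3(BJ)/def2-SVP in the gas phase was 1.2 kcal/mol too low, which counts as a hit.

What does the kind of energy do? Zero-point energy is the vibrational energy that a molecule keeps even in its lowest vibrational state. With it the calculation finds a barrier in electronic energy with zero-point energy above the reactant at its lowest located minimum at ωB97M-V/def2-TZVP//B3LYP-D3(BJ)/def2-SVP in the gas phase that comes to 34.5 kcal/mol. Next comes a barrier in enthalpy above the reactant at its lowest located minimum at ωB97M-V/def2-TZVP//B3LYP-D3(BJ)/def2-SVP in the gas phase that comes to 34.2 kcal/mol. The harmonic treatment yields a barrier in free energy (harmonic, 1 atm) above the reactant at its lowest located minimum at ωB97M-V/def2-TZVP//B3LYP-D3(BJ)/def2-SVP in the gas phase that comes to 36.0 kcal/mol. Treating the low modes differently leaves a barrier in free energy (low modes after Grimme, 1 atm) above the reactant at its lowest located minimum at ωB97M-V/def2-TZVP//B3LYP-D3(BJ)/def2-SVP in the gas phase that comes to 35.4 kcal/mol.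

What do other levels say? Keeping the structures of the saddle point and of the minima on both sides as B3LYP-D3(BJ)/def2-SVP gave them, the barrier in electronic energy above the reactant at its lowest located minimum in the gas phase is 29.4 kcal/mol at B3LYP-D3(BJ)/def2-SVP, 32.0 kcal/mol at PBE0-D3(BJ)/def2-TZVP, 34.8 kcal/mol at ωB97X-D/6-311+G(d,p), 37.7 kcal/mol at ωB97X-D/def2-SVP and 36.4 kcal/mol at ωB97M-V/def2-TZVP.

And a surrounding medium? For the polar one, going from the gas phase to the SMD (solvation model based on density) continuum model of acetonitrile at B3LYP-D3(BJ)/def2-SVP, in electronic energy, moves the barrier, counted from the reactant at its lowest located minimum, by 0.3 kcal/mol, which counts as about the same. For the other, going from the gas phase to the SMD (solvation model based on density) continuum model of toluene at B3LYP-D3(BJ)/def2-SVP, in electronic energy, moves the barrier, counted from the reactant at its lowest located minimum, by 0.1 kcal/mol, which counts as about the same.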